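What did the forecaster have in front of it, and what was kept back? It had the reactant `[H]/N=[CH:3]\[N:9](C)[O:2][CH3:5]` and the two products `C/[N:9]=[O+:2]/[CH2-:5]` and `N=[CH2:3]`. It knew which bonds change, and it knew the method and the medium. It had no energy, no length and no bond order from the calculation.

What do the drawings alone say? H5 sits on the methoxy carbon C5, which is bonded to O2. O2 is bonded to N9, and N9 carries a methyl group and the carbon C3. In the step, C5-H5 breaks, C3-H5 forms and N9-C3 breaks. One fragment keeps C5, O2 and N9, drawn with a negative formal charge on C5 and a positive one on O2. The other fragment keeps C3 with its imine nitrogen and the former H5.

How did the reasoning go from there? The forecaster pictured a cyclic hydrogen transfer in which the hydrogen shift and the cleavage would happen in one event. The forecaster thought that C3 should accept the hydrogen readily. It reasoned that C5 would be a reluctant donor, in the mistaken belief that nothing next to it activates its hydrogens, when in fact the attached oxygen activates them towards hydride or hydrogen-atom transfer. The forecaster judged that the step would be about level in energy or somewhat costly. A hydrogen transfer from such a carbon should, in the forecaster's view, demand more than a simple pericyclic rearrangement, and its guessed barrier followed from that. For the geometry, the forecaster assumed that a hydrogen passing between two carbons would stand about midway at the saddle point. It expected N9-C3 to be strongly stretched there. The forecaster concluded that the transition state should be late, since it thought the breaking advanced and the step somewhat costly.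

Which question can be settled by geometry alone? Where H5 stands is one of them. In the optimised reactant the hydrogen begins at a C5-H5 distance of 1.10 Å at the reactant end of the path. At the saddle point the structure has a C5-H5 distance of 1.65 Å at the transition state and a C3-H5 distance of 1.21 Å. On the new bond to hydrogen: the forecast of 1.38 Å for C3-H5 was 0.17 Å too long. For scale, the finished bond shows a C3-H5 distance of 1.11 Å at the product end of the path.

How far has the cleaving bond opened? It starts from an N9-C3 distance of 1.39 Å at the reactant end of the path, and the saddle point holds an N9-C3 distance of 2.01 Å at the transition state. The forecast of 1.95 Å for N9-C3 was 0.06 Å too short, which counts as a hit.

Is this structure a genuine saddle point, and what moves in it? The frequency analysis returns a single imaginary frequency of 588i cm-1. Within that motion, of the stretching of the three forming and breaking bonds in the imaginary mode, C5-H5 makes up 64%, while of the stretching of the three forming and breaking bonds in the imaginary mode, C3-H5 makes up 24%.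

Lengths are one measure; what does the electron count between the atoms say? A convention is needed here: by bond order is meant the Wiberg bond order in the IAO basis, by charge the IAO charge, at B3LYP-D3(BJ)/def2-SVP. For the hydrogen's two partners the analysis yields a bond order of 0.68 for C3-H5 at the transition state and a bond order of 0.26 for C5-H5. The cleaving bond keeps a bond order of 0.41 for N9-C3, and the neighbouring bond to oxygen shows a bond order of 1.24 for C5-O2. Turned into progress, C3-H5 has made 73% of its change in bond order, and N9-C3 has made 65% of its change in bond order. Over the whole set, on average the three forming and breaking bonds stand at 70% of their change in bond order. As to the place of the saddle point along the path, the blind forecast that the transition state would be late holds: this is a late transition state.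

Does charge move with the hydrogen? The calculation finds C3 with a charge of 0.12 e at the reactant end of the path and C3 with a charge of -0.03 e at the transition state. On the nitrogen it finds N9 with a charge of -0.05 e at the reactant end of the path and N9 with a charge of -0.18 e at the transition state.

What remains is the cost, and a cost needs a convention: energies are given in electronic energy at M06-2X/def2-TZVP//B3LYP-D3(BJ)/def2-SVP in the gas phase, unless something else is named, and a barrier is counted from the minimum at the reactant end of the path. Between the ends of the path the computed result is a reaction energy of 70.8 kcal/mol in electronic energy between the minima at the two ends of the path at M06-2X/def2-TZVP//B3LYP-D3(BJ)/def2-SVP in the gas phase. At this level of theory, the step lies further uphill than the forecaster's guess of about level or somewhat costly. The climb to the saddle point comes out as an 84.5 kcal/mol barrier in electronic energy above the minimum at the reactant end of the path at M06-2X/def2-TZVP//B3LYP-D3(BJ)/def2-SVP in the gas phase. Against that height, the blind forecast of 42.0 kcal/mol for the barrier in electronic energy above the minimum at the reactant end of the path at M06-2X/def2-TZVP//B3LYP-D3(BJ)/def2-SVP in the gas phase was 42.5 kcal/mol too low.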